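A: On seeing `[H]/N=[c:4]1/[nH:7][cH:3][cH:5]o1` go to `[H]/N=C1\OC1/C=N/[H]`, the forecaster thought at once of a ring contraction that should be costly. The five-membered ring gives way to a three-membered one that carries an imine arm.

B: Let me read the bonds off the drawing. N7-C4 breaks. C4-C5 forms. The oxygen stays bonded to C4 and to C5, and N7 leaves the ring along with C3. What did the forecaster make of that?

A: The forecaster reasoned that C4 shares electron density with the exocyclic imino group, the ring nitrogen and the ring oxygen in the starting ring. It reasoned that cutting N7-C4 would destroy this sharing. The forecaster judged that the small ring with its exocyclic double bond would be a poor place to end up.

B: And for the imino group on C4?

A: The forecaster expected no help from it at the transition state, because C4 would be changing partners there. The oxygen was thought to be a spectator. The barrier was expected to be very high.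

B: Where did it put the transition state on the path?

A: The forecaster argued that a step with such a costly product would pass through a late, product-like transition state. The old bond should then be largely gone, and the new one should be substantially made. It guessed a C4-C5 contact somewhat stretched beyond a normal single bond and an N7-C4 gap already well extended.

B: Then geometry next. What does the saddle point look like?

A: The reacting atoms C4, C5, C3 and N7 form a ring of four atoms there, and the optimised structure has a single imaginary frequency of 714i cm-1. The new contact shows a C4-C5 distance of 1.84 Å at the transition state, against a C4-C5 distance of 1.45 Å at the product end of the path.

B: The blind forecast of 1.85 Å for C4-C5 at the transition state is 0.01 Å longer than the calculated value and counts as a hit. And the other bond?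

A: It starts from an N7-C4 distance of 1.38 Å at the reactant end of the path and reaches an N7-C4 distance of 2.10 Å at the transition state.

B: For that distance, the forecast of 2.05 Å for N7-C4 is 0.05 Å shorter than the calculated value and counts as a hit. How high is the climb?

A: A convention before any energy: unless something else is named, an energy here is an electronic energy at ωB97M-V/def2-TZVP on geometries from B3LYP-D3(BJ)/def2-SVP in the gas phase, and a barrier is counted from the minimum at the reactant end of the path. The calculation finds a reaction energy of 39.5 kcal/mol in electronic energy between the minima at the two ends of the path at ωB97M-V/def2-TZVP//B3LYP-D3(BJ)/def2-SVP in the gas phase. The saddle point stands at a barrier of 89.5 kcal/mol in electronic energy above the minimum at the reactant end of the path at ωB97M-V/def2-TZVP//B3LYP-D3(BJ)/def2-SVP in the gas phase.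

B: On the height, then, the blind forecast of 65.0 kcal/mol for the barrier in electronic energy above the minimum at the reactant end of the path at ωB97M-V/def2-TZVP//B3LYP-D3(BJ)/def2-SVP in the gas phase lies 24.5 kcal/mol under the calculated value. How far have the two bonds come at that point?

A: A note on the analysis: the charges are IAO charges and the bond orders are of Wiberg's kind, in the IAO basis, at B3LYP-D3(BJ)/def2-SVP. By that count C4-C5 has made 44% of its change in bond order at the transition state, and N7-C4 has made 73% of its change in bond order. Over both, on average the two forming and breaking bonds stand at 58% of their change in bond order.

B: As to the position on the path, the blind forecast that the transition state would be late does not hold: this is a central transition state.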